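`C[Si](C)(C)O[C@@:4]1(C)[CH:6]=[CH:2][C:5]1=O`

Notes to self, structures first. The reactant is a four-membered ring of carbons: C4, C6, C2 and C5. C4 carries two groups, a methyl group and a trimethylsilyloxy group bonded through its oxygen. C5, right next to C4, is the carbonyl carbon and bears nothing beyond its oxygen and its two ring neighbours. C6 and C2 each carry one hydrogen and are joined by the ring's double bond. C6 stands next to C4 and C2 stands next to C5. C4 is also a stereocentre as drawn.

The reaction as drawn: `C[Si](C)(C)O[C@@:4]1(C)[CH:6]=[CH:2][C:5]1=O>>C[Si](C)(C)O/[C:4](C)=[CH:6]\[CH:2]=[C:5]=O`. As drawn, from left to right, this step is an electrocyclic ring opening of a cyclobutenone to a vinylketene.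

Reading the two sides against each other, C5-C4 breaks and the ring is gone. C4 with its two groups and C5 with its carbonyl oxygen are the two ends of the bond that breaks. C6-C4 rises to a double bond, C5-C2 rises to a double bond, and C2-C6 drops to a single bond. The methyl and trimethylsilyloxy groups stay on C4, and the open chain runs C4, C6, C2, C5, with the carbonyl oxygen still on C5. In that chain C4 is an alkene carbon.

What stays open is how the energy and the bonds behave between these two structures. For the energies: the setting, unless another is named: electronic energy, B3LYP-D3(BJ)/def2-SVP, the gas phase; a barrier is measured from the minimum at the reactant end of the path. The bond orders are of Wiberg's kind, in the IAO basis and the charges are IAO charges. Along the path the bonds change in one stage.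

The bond to watch on the climb is C5-C4. The point at 26% of the stretch of the path in which the bonds change has an electronic energy at B3LYP-D3(BJ)/def2-SVP in the gas phase of 19.4 kcal/mol above the minimum at the reactant end of the path, with 1.84 Å for C5-C4 (bond order 0.73).

Where does the transition state lie? 59% of the stretch of the path in which the bonds change lies before the transition state.

How far has the bond change come there? Judged by how far the bond change has come at the transition state, 58% (under 40% early, over 60% late), the transition state is central; the per cent of the stretch says where it lies on the way, which is another measure.

At which point of the stretch has C5-C4 made half of its change? C5-C4 has made half of its change by 54% of the stretch of the path in which the bonds change.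

How high is the barrier? The calculation finds a 32.9 kcal/mol barrier above the minimum at the reactant end of the path, in electronic energy at B3LYP-D3(BJ)/def2-SVP in the gas phase. Next to it stands a 37.0 kcal/mol barrier above the minimum at the reactant end of the path, in electronic energy at ωB97M-V/def2-TZVP//B3LYP-D3(BJ)/def2-SVP in the gas phase.

Then C5-C4 once more, on the descent. The point at 97% of the stretch of the path in which the bonds change has an electronic energy at B3LYP-D3(BJ)/def2-SVP in the gas phase of 18.7 kcal/mol above the minimum at the reactant end of the path, with 2.43 Å for C5-C4 (bond order 0.11). The point at 97% of that stretch is not the path's end: its energy stands 29.6 kcal/mol above the minimum at the product end of the path. The step has a reaction energy between the minima at the two ends of the path, in electronic energy at B3LYP-D3(BJ)/def2-SVP in the gas phase that comes to -10.9 kcal/mol.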